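How far must a carbon-oxygen bond stretch to open this small ring, and what does the opening cost? The step as drawn is `C[C@:8]1(c2ccc(F)cc2)[CH:3]=[CH:1][O:5]1>>C/[C:8](c1ccc(F)cc1)=[CH:3]/[CH:1]=[O:5]`.

The step drawn here, read from left to right, is a four-electron ring opening of a 2H-oxete.

The drawn reactant has a four-membered ring. O5 is bonded to C1 and to C8, and C1 and C3 share a double bond. C1 and C3 each carry one hydrogen, while C8 carries a methyl group and a fluorophenyl group. Both substituents therefore stand on a carbon of the bond that has to go. O5-C8 breaks, and no new sigma bond forms anywhere in the molecule. In the open chain, C1-C3 drops to a single bond, C3-C8 rises to a double bond and O5-C1 rises to a double bond, so the oxygen ends as a carbonyl oxygen on C1.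

That leaves several things to establish. Is there a genuine saddle point between the two structures? How long is the breaking bond there? How far have the other three bonds come? Does the oxygen take up charge as it departs?

The optimised saddle point has a single imaginary frequency of 524i cm-1. Charges are IAO charges and bond orders are Wiberg bond orders in the IAO basis, at B3LYP-D3(BJ)/def2-SVP. The ring bond begins with O5-C8 measuring 1.49 Å at the reactant end of the path, and the saddle point has O5-C8 measuring 2.09 Å at the transition state. Stretching alone says nothing of the bonding that remains, and here the calculation finds an O5-C8 bond order of 0.39. O5-C8 stands at 61% of its change in bond order.

What of the three bonds that change order? The same structure carries an O5-C1 bond order of 1.37, a C3-C8 bond order of 1.14 and a C1-C3 bond order of 1.54. Which end of the path does this structure stand nearer to, and does the path pause anywhere on the way? This is a late transition state, and the path runs in one stage.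

Now the charges, each beside its partner in the reactant. The oxygen has a charge of -0.38 e on O5 at the reactant end of the path and a charge of -0.47 e on O5 at the transition state. The substituted carbon has a charge of 0.25 e on C8 at the reactant end of the path and a charge of 0.25 e on C8 at the transition state.

What remains is the cost. Barriers are counted from the reactant at its lowest located minimum; unless something else is named they are given in electronic energy, in the gas phase, at ωB97M-V/def2-TZVP//B3LYP-D3(BJ)/def2-SVP. The climb to the saddle point comes out as a barrier of 25.8 kcal/mol in electronic energy above the reactant at its lowest located minimum at ωB97M-V/def2-TZVP//B3LYP-D3(BJ)/def2-SVP in the gas phase. And where does the step end? The open chain stands at a reaction energy of -24.2 kcal/mol in electronic energy between the separate, relaxed molecules of the two sides at ωB97M-V/def2-TZVP//B3LYP-D3(BJ)/def2-SVP in the gas phase.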